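One starting structure, `C=COCC(=C)OC(F)(F)F`, leads by two paths to one product, `C=C(CCC=O)OC(F)(F)F`. Both paths make and break the same bonds, and they go by different names, chair and boat. Written with its atoms labelled, the change is `FC(F)(F)O[C:6]([CH2:7][O:1][CH:2]=[CH2:8])=[CH2:3]>>FC(F)(F)O[C:6](=[CH2:7])[CH2:3][CH2:8][CH:2]=[O:1]`.

Start with what the drawing tells us. O1 stands between C2 and C7. C2 carries a double bond to the terminal carbon C8. C7 is joined to C6, and C6 carries the trifluoromethoxy group and a double bond to the terminal carbon C3. The chain from C8 through C2, O1, C7 and C6 to C3 has six atoms, and its two ends are C8 and C3.

Now compare the product. C8-C3 forms and O1-C7 breaks. C2-O1 rises to a double bond, which gives the aldehyde at one end of the new chain. C7-C6 rises to a double bond, and the trifluoromethoxy group stays on C6. C8-C2 drops to a single bond, and C6-C3 drops to a single bond. The starting material has two carbon-carbon double bonds; the product has one of these and one carbon-oxygen double bond.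

The drawn structures look the same for both paths, start and finish. The names belong to the transition state alone: the reacting atoms form a ring of six atoms, a chair on one path and a boat on the other. That leaves some plain questions. How long are the two key bonds at each transition state? How high is each barrier? In what do the two transition states differ?

Take the chair path. Its transition state has lengths of 2.30 Å for C8-C3 and 1.88 Å for O1-C7 at the chair transition state. For a second measure, by bond order is meant the Wiberg bond order in the IAO basis, at B3LYP-D3(BJ)/def2-SVP. On average the two forming and breaking bonds stand at 42% of their change in bond order at the chair transition state, and the same structure has a synchronicity of 0.79 at the chair transition state.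

Now the boat path, with the same six atoms in the other shape. Its transition state has lengths of 2.36 Å for C8-C3 and 1.91 Å for O1-C7 at the boat transition state. On average the two forming and breaking bonds stand at 42% of their change in bond order, and this structure has a synchronicity of 0.73 at the boat transition state.

Next come the energies. What follows is electronic energy at ωB97M-V/def2-TZVP on geometries from B3LYP-D3(BJ)/def2-SVP in the gas phase wherever nothing else is named, with each barrier counted from the reactant at its lowest located minimum. How high are the two barriers? Going from the chair path to the boat path raises the barrier in electronic energy above the reactant at its lowest located minimum at ωB97M-V/def2-TZVP//B3LYP-D3(BJ)/def2-SVP in the gas phase by 3.3 kcal/mol, from 34.3 kcal/mol to 37.6 kcal/mol. With both barriers in place, the chair path is favoured over the boat path, of the paths computed.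

In what do the two transition states differ? Begin with the new bond: C8-C3 at the chair transition state, 2.30 Å, is shorter than that bond at the boat transition state, 2.36 Å. How much of the bonding has changed at each structure? The mean share of their change in bond order that the two forming and breaking bonds have made at the chair transition state, 42%, and that at the boat transition state, 42%, are about the same. And the balance between the two bonds? The synchronicity at the boat transition state, 0.73, is smaller than that at the chair transition state, 0.79. Within the boat structure, which of the two has gone further? O1-C7 is further along than C8-C3 at the boat transition state. Where does each structure stand between reactant and product? The transition state is central in both paths.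

Both paths join the same two end structures. What of the overall energy change? The reaction energy in electronic energy between the separate, relaxed molecules of the two sides at ωB97M-V/def2-TZVP//B3LYP-D3(BJ)/def2-SVP in the gas phase on the chair path, -19.5 kcal/mol, and that on the boat path, -19.5 kcal/mol, are about the same. One further pair of barriers comes from the method used for the geometries: the barrier in electronic energy above the reactant at its lowest located minimum at B3LYP-D3(BJ)/def2-SVP in the gas phase on the boat path, 32.4 kcal/mol, is higher than that on the chair path, 29.5 kcal/mol.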